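In `C[Si-:4](C)[S@H+:9]CCC(F)(F)F>>C[SiH:4](C)[S:9]CCC(F)(F)F` the bond to be made is Si4-H9 and the bond to be broken is S9-H9. As drawn, from left to right, this step is a shift of a hydrogen from sulfur to silicon in the Lewis adduct of a silylene with a single thiol molecule, the second half of the insertion into the S-H bond, computed in the gas phase. The reactant is a neutral molecule overall with two formal charges on neighbouring atoms: negative on Si4, positive on S9. Si4 has three bonds, to the carbons of two methyl groups and to S9. S9 also has three bonds: to Si4, to H9 and to a methylene carbon. That carbon opens a chain of two methylene groups that ends in a trifluoromethyl group, the third carbon counted from S9. S9 is drawn as a stereocentre in the adduct. The product carries no formal charge. Si4 has four bonds there, to the two methyl carbons, to S9 and to the former H9, and S9 has two, to Si4 and to the methylene carbon of the chain. Barriers are told in electronic energy, at B3LYP-D3(BJ)/def2-SVP; the geometries are those optimised in the gas phase, and a solvent model enters by single-point energies on them; a barrier is counted from the reactant at its lowest located minimum. This step has a barrier of 10.6 kcal/mol in the gas phase and one of 12.0 kcal/mol in a conductor-like polarizable continuum model of toluene; that makes a shift of +1.4 kcal/mol. Looking at all 141 counted steps of this class, eight of ten shifts lie from +1.5 kcal/mol to +2.4 kcal/mol, around a median of +2.0 kcal/mol; this step does not belong to those counted and lies below that span. When a further step of the class is taken up, the barrier in the gas phase plus 2.0 kcal/mol serves as the estimate of the one in the conductor-like model of toluene; the margin on that is 0.5 kcal/mol (so far does the span reach from its median); the margin takes up the spread of the shift: how near a continuum model comes to a real solvent is another matter. For the step at hand, 10.6 kcal/mol plus 2.0 kcal/mol gives 12.6 kcal/mol; the barrier computed in the conductor-like model of toluene is 12.0 kcal/mol, and that leaves 0.6 kcal/mol, outside the margin; had nothing been added, 1.4 kcal/mol would lie between the two.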